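Take `[cH:4]1[cH:8][n:2][n:7][cH:9][n:10]1.COC[CH:6]=[CH2:11]>>COC[C@H:6]1[C@@H:8]2[CH:4]=[N:10][C@@H:9]([N:7]=[N:2]2)[CH2:11]1`: the bonds to make are C8-C6 and C9-C11, and no bond has to break outright. Everything else that changes is a bond order. On the left stands `[cH:4]1[cH:8][n:2][n:7][cH:9][n:10]1`, a six-membered ring with three nitrogens, running C4, C8, N2, N7, C9, N10 and back to C4. N2 and N7 are neighbours; C9 sits between N7 and N10, and C4 between N10 and C8. Each of the three ring carbons carries one hydrogen. The partner is `[CH2:11]=[CH:6]COC`, a terminal alkene: C11 is the methylene end and C6 carries the methoxymethyl group.

C8 and C9 are the ring atoms that take up the alkene, and they stand opposite each other, three bonds apart by either route round the ring. C6 joins C8 and C11 joins C9, so the methoxymethyl group ends up on the carbon next to C8. That gives `COC[C@@H:6]1[CH2:11][C@H:9]2[N:10]=[CH:4][C@@H:8]1[N:2]=[N:7]2`, a bicyclic ring system with C8 and C9 as bridgeheads and three two-atom bridges between them: N2-N7, C4-N10 and C6-C11. C6-C11 drops to a single bond, and C6, C8, C9 and C11 all end up with four single bonds each. C4 takes no new partner, yet both of its ring bonds change: C4-C8 drops to a single bond and C4-N10 rises to a double bond. On the other side of the ring N2-N7 rises to a double bond, with C8-N2 and N7-C9 dropping to single bonds. C9-N10 also drops to a single bond.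

Before I plan anything around this addition, I want one thing from the calculation: how high is the barrier?

Energies are electronic, at B3LYP-D3(BJ)/def2-SVP; the barrier is counted from the complex of the two partners; each number in a solvent rests on single points at the gas-phase geometries and is set against the gas phase; 0.5 kcal/mol or less counts as about the same. The calculation gives a barrier of 20.8 kcal/mol in the gas phase for this step. In acetonitrile the conductor-like model lowers the barrier by 1.4 kcal/mol and SMD lowers it by 0.5 kcal/mol: the second counts as about the same as in the gas phase. In toluene the conductor-like model lowers the barrier by 0.7 kcal/mol and SMD raises it by 0.7 kcal/mol. Of the two solvents in the conductor-like model, acetonitrile gives the lower barrier, by 0.7 kcal/mol. Charges are IAO charges. As drawn, the labelled atoms are the six atoms of the starting ring and the alkene carbons C6 and C11, and at them C8-C6 and C9-C11 form, C6-C11, C8-N2, N7-C9, C4-C8 and C9-N10 drop to single bonds, and N2-N7 and C4-N10 rise to double bonds. The labelled atoms bear about as much charge, whatever its sign, at the transition state as at the reactant end of the path. Of every 100 steps computed alike whose labelled atoms bear about as much charge, signs aside, at the transition state, acetonitrile in the conductor-like model lowers the barrier in 51, leaves it about the same in 33 and raises it in 16: this step is one of the 51 with the lower barrier; in SMD acetonitrile leaves this step's barrier about the same.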